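Start with what the drawings show. In `CO[C:2]1=[CH:9][CH:1]=[CH:8][C@@H:7]1[SiH3:3]` and in `[SiH3:3][C@H:7]1[CH:8]=[CH:1][CH:9]=[C:2]1c1ccc(Br)cc1` a silyl group sits on the saturated ring carbon C7, and the neighbouring ring carbon C2 carries the group that varies: methoxy in one member, 4-bromophenyl in the other. The labelled step for the methoxy member is `CO[C:2]1=[CH:9][CH:1]=[CH:8][C@@H:7]1[SiH3:3]>>CO[C@@:2]1([SiH3:3])[CH:9]=[CH:1][CH:8]=[CH:7]1`. Si3-C2 forms and Si3-C7 breaks. The varied group therefore stands on an atom that gains a bond, and C2 ends up holding both the silicon and that group.

What could a group on C2 do to the barrier? The forecaster pictured silicon giving up electron density to the ring as it migrates, with anion-like character in the ring at the transition state. The methoxy group would lose its conjugation with the diene as C2 becomes saturated, and its lone pair would push density into a ring already rich in electrons. The forecaster argued that both effects would raise the barrier of the methoxy member. The 4-bromophenyl group should accept negative charge from the ring by conjugation, and that should stabilise the transition state. The forecaster concluded that the 4-bromophenyl member would have the lower barrier, and it guessed a figure for the gap between the two.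

Energies are given in electronic energy at ωB97M-V/def2-TZVP//B3LYP-D3(BJ)/def2-SVP in the gas phase, unless something else is named, and a barrier is counted from the reactant at its lowest located minimum. The blind forecast that the 4-bromophenyl member would have the lower barrier holds: the barrier in electronic energy above the reactant at its lowest located minimum at ωB97M-V/def2-TZVP//B3LYP-D3(BJ)/def2-SVP in the gas phase for the 4-bromophenyl member, 14.5 kcal/mol, is lower than that for the methoxy member, 19.3 kcal/mol. As for the size of the difference, the blind forecast of 3.0 kcal/mol for the gap by which the 4-bromophenyl member would lie below the other, both barriers taken in electronic energy above the reactant at its lowest located minimum at ωB97M-V/def2-TZVP//B3LYP-D3(BJ)/def2-SVP in the gas phase, came out 1.8 kcal/mol too small, which counts as a hit. In the calculation, the barrier in electronic energy above the reactant at its lowest located minimum at ωB97M-V/def2-TZVP//B3LYP-D3(BJ)/def2-SVP in the gas phase of the 4-bromophenyl member lies 4.8 kcal/mol below that of the methoxy member.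

A barrier is one number; what the atoms are doing at the top of the path is a separate question. Bond orders are Wiberg bond orders in the IAO basis and charges are IAO charges, at B3LYP-D3(BJ)/def2-SVP. What distance separates Si3 from C2, the carbon that bears the varied group? The methoxy member has an Si3-C2 distance of 2.13 Å at the transition state of the methoxy member, and the 4-bromophenyl member has an Si3-C2 distance of 2.16 Å at the transition state of the 4-bromophenyl member. Then Si3-C7, the bond that breaks: how long has it become? Si3-C7 at the transition state of the methoxy member, 2.24 Å, is longer than that bond at the transition state of the 4-bromophenyl member, 2.18 Å.

How do the two bonds stand against each other within each member? Si3-C2 at the transition state of the methoxy member, 2.13 Å, is shorter than Si3-C7, 2.24 Å. Si3-C2 at the transition state of the 4-bromophenyl member, 2.16 Å, and Si3-C7, 2.18 Å, are about the same. Where does each transition state sit along its path? The transition state of the methoxy member is late, and the transition state of the 4-bromophenyl member is central.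

What charge does C2 carry at that point? The charge on C2 at the transition state of the 4-bromophenyl member, -0.10 e, is more negative than that at the transition state of the methoxy member, 0.09 e. Two further reacting atoms remain to be checked. The two members are about the same in the charge on Si3 and the charge on C7, all at the transition state.

Where does each step end? The reaction energy in electronic energy between the separate, relaxed molecules of the two sides at ωB97M-V/def2-TZVP//B3LYP-D3(BJ)/def2-SVP in the gas phase for the 4-bromophenyl member, 5.4 kcal/mol, is lower than that for the methoxy member, 14.1 kcal/mol. One doubt remains: does the difference between the barriers hang on the method used for the energies? The barrier in electronic energy above the reactant at its lowest located minimum at B3LYP-D3(BJ)/def2-SVP in the gas phase for the 4-bromophenyl member, 17.2 kcal/mol, is lower than that for the methoxy member, 20.9 kcal/mol.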